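The forecaster in this case could see the structures of both sides, the bonds that change, the level of theory and the medium, and it could see what was being asked. Every number of the calculation stayed hidden from it. The step in question is `CC(C)c1ccc[c:1]([C:2](=O)[N:6]=[N+:8]=[N-:4])c1>>CC(C)c1ccc[c:1]([N:6]=[C:2]=O)c1.[N:8]#[N:4]`. The step drawn here, read from left to right, is a Curtius rearrangement.

Read from the drawing, the reactant carries a benzene ring with two substituents in a meta relation: an isopropyl group and, at C1, the carbonyl carbon C2. C2 bears the oxygen and the azide chain, in which N6 is attached to C2, N8 stands in the middle and N4 at the end. On the product side, C1 is bonded to N6, N6 to C2, and C2 to its oxygen, which makes up the isocyanate; N8 and N4 have left as dinitrogen. C1-C2 breaks, N6-N8 breaks and C1-N6 forms, while C2-N6 rises to a double bond and N8-N4 to a triple bond. The isopropyl group takes part in none of these changes as drawn. The drawing leaves open how high the climb is and what the transition state looks like.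

From these structures the forecaster reasoned that the loss of dinitrogen should lead and the migration of the ring should follow. The forecaster pictured the N6-N8 bond as much extended at the transition state and the C1-C2 bond as only somewhat lengthened. The forecaster expected the new C1-N6 contact to be still long there. The forecaster judged that the meta isopropyl group should have a small influence on the barrier because it could not conjugate with the migration origin. The forecaster reasoned that the ring should migrate readily because it could share electron density with the nitrogen. The forecaster argued that the barrier should still be paid for by cleaving the nitrogen-nitrogen bond of the azide and by losing the conjugation of the carbonyl with the azide. The forecaster expected a strongly exothermic step because dinitrogen and a cumulated isocyanate would be formed. The forecaster concluded that the transition state should lie early.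

Now the calculation. Energies are given in enthalpy at ωB97M-V/def2-TZVP//B3LYP-D3(BJ)/def2-SVP in the gas phase, unless something else is named, and a barrier is counted from the reactant at its lowest located minimum. The calculation locates a transition state with a single imaginary frequency of 586i cm-1, and the path runs in one stage. Turning to the height of the step, the climb comes out as a barrier in enthalpy above the reactant at its lowest located minimum at ωB97M-V/def2-TZVP//B3LYP-D3(BJ)/def2-SVP in the gas phase that comes to 29.3 kcal/mol. The blind forecast of 27.0 kcal/mol for the barrier in enthalpy above the reactant at its lowest located minimum at ωB97M-V/def2-TZVP//B3LYP-D3(BJ)/def2-SVP in the gas phase lies 2.3 kcal/mol under the calculated value. Across the whole step, the energy balance is a reaction energy in enthalpy between the separate, relaxed molecules of the two sides at ωB97M-V/def2-TZVP//B3LYP-D3(BJ)/def2-SVP in the gas phase that comes to -54.7 kcal/mol.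

The geometry comes next, beginning with the bond between the ring and the carbonyl carbon. The optimised structures take that bond from C1-C2 at 1.49 Å at the reactant end of the path to C1-C2 at 1.56 Å at the transition state. The forecast of 1.72 Å for C1-C2 is 0.16 Å longer than the calculated value. The bond that ties the two neighbouring nitrogen atoms goes from N6-N8 at 1.24 Å at the reactant end of the path to N6-N8 at 1.76 Å at the transition state. The forecast of 1.70 Å for N6-N8 is 0.06 Å shorter than the calculated value and counts as a hit. For the bond that forms between the ring and the nitrogen, the computed distances are C1-N6 at 2.12 Å and C1-N6 at 1.39 Å at the product end of the path.

By bond order is meant the Wiberg bond order in the IAO basis, by charge the IAO charge, at B3LYP-D3(BJ)/def2-SVP. The imaginary mode divides its motion among the reacting bonds. Of the stretching of the three forming and breaking bonds in the imaginary mode, N6-N8 makes up 70%, and of the stretching of the three forming and breaking bonds in the imaginary mode, C1-N6 makes up 28%. The middle atom of the azide chain carries a charge of 0.36 e on N8 at the reactant end of the path and then a charge of 0.15 e on N8 at the transition state.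

Bond by bond, the calculation records a bond order of 0.53 for N6-N8, a bond order of 0.80 for C1-C2 and a bond order of 0.18 for C1-N6. On the remaining two bonds the values are a bond order of 1.40 for C2-N6 and a bond order of 2.85 for N8-N4. Expressed as progress, N6-N8 stands at 64% of its change in bond order, C1-C2 stands at 22% of its change in bond order, and C1-N6 stands at 16% of its change in bond order. N6-N8 is further along than C1-C2 at the transition state, and at the transition state, C1-N6 is less advanced than N6-N8. The sequence along the path is a separate matter: along the path C1-C2 lags behind N6-N8, and along the path N6-N8 changes before C1-N6. The three forming and breaking bonds have made 34% of their change in bond order on average at the transition state. As for the position of the transition state along the path, the blind forecast that the transition state would be early holds: the transition state is early.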